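Here is today's step, so look at it with me: `CC/[N:2]=[C:3](\C)[O:7][C:1](=O)c1ccc(Cl)cc1>>CC[N:2]([C:3](C)=[O:7])[C:1](=O)c1ccc(Cl)cc1`. Which bonds have to be made and broken? N2-C1 forms and O7-C1 breaks. What else changes in the drawing? C3-O7 rises to a double bond and C3-N2 drops to a single bond. In the reactant, C1 is the carbonyl carbon that carries the chlorophenyl ring, and it is joined to O7. C3 carries the methyl group, and N2 carries the ethyl group. In the product, N2 holds C1, C3 and the ethyl group, so you are looking at a nitrogen with three carbon neighbours. As drawn, from left to right, this step is a Mumm rearrangement.

The saddle point between these two structures and the minima on both sides were optimised at B3LYP-D3(BJ)/def2-SVP, in gas phase. Every other level you meet today is a single point on those geometries. Two questions are open now. How high is the barrier at each level? And what reaction energy comes with it?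

Unless something else is named, barriers are counted from the reactant at its lowest located minimum and given in electronic energy, in the gas phase, at B3LYP-D3(BJ)/def2-SVP. Start with the level of the geometries, where the calculation gives a barrier of 20.5 kcal/mol in electronic energy above the reactant at its lowest located minimum at B3LYP-D3(BJ)/def2-SVP in the gas phase. For the whole step from reactant to product, you have a -15.7 kcal/mol reaction energy in electronic energy between the reactant and the product, each at its lowest located minimum at B3LYP-D3(BJ)/def2-SVP in the gas phase.

Now take the first set of single points. What do they give you? The saddle point stands at a barrier of 22.9 kcal/mol in electronic energy above the reactant at its lowest located minimum at B3LYP/def2-SVP//B3LYP-D3(BJ)/def2-SVP in the gas phase. The whole step comes with a -12.2 kcal/mol reaction energy in electronic energy between the reactant and the product, each at its lowest located minimum at B3LYP/def2-SVP//B3LYP-D3(BJ)/def2-SVP in the gas phase. Which way is the shift, and how large? From B3LYP-D3(BJ)/def2-SVP to B3LYP/def2-SVP//B3LYP-D3(BJ)/def2-SVP the barrier, counted from the reactant at its lowest located minimum, rises by 2.4 kcal/mol; both barriers are in electronic energy in the gas phase.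

One more set of single points remains for you. Same structures, same question. Here the saddle point stands at a barrier of 21.1 kcal/mol in electronic energy above the reactant at its lowest located minimum at ωB97X-D/def2-SVP//B3LYP-D3(BJ)/def2-SVP in the gas phase. For the whole step, you now have a -16.8 kcal/mol reaction energy in electronic energy between the reactant and the product, each at its lowest located minimum at ωB97X-D/def2-SVP//B3LYP-D3(BJ)/def2-SVP in the gas phase. And the shift this time? From B3LYP-D3(BJ)/def2-SVP to ωB97X-D/def2-SVP//B3LYP-D3(BJ)/def2-SVP the barrier, counted from the reactant at its lowest located minimum, moves by 0.6 kcal/mol: the two values count as about the same; both barriers are in electronic energy in the gas phase.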